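`CC1(C)C[C@@:4]2(C)[N:7]=[N:3][C@@H:8]1[N:9]=[N:2]2>>CC1(C)C[C:4](C)=[N:7][N:3]=[CH:8]1.[N:9]#[N:2]`

`CC(=O)[C@@]1(C)C[C@:4]2(C)[N:7]=[N:3][C@H:8]1[N:9]=[N:2]2>>CC(=O)[C@@]1(C)C[C:4](C)=[N:7][N:3]=[CH:8]1.[N:9]#[N:2]`

The two reactions shown share their class: either one, taken from left to right as drawn, is a retro-Diels-Alder loss of dinitrogen from the bridged adduct of an azine and an alkene or allene.

Both the methyl member and the acetyl member have a bridged bicycle on the left-hand side. Its bridgehead carbons, C4 and C8, are linked by three bridges: one of N7 and N3, one of N9 and N2, and one of two carbons, a methylene carbon on C4 and a quaternary carbon on C8. Each nitrogen pair is joined by a double bond. The right-hand side of each reaction holds two molecules: dinitrogen, made of N9 and N2, and a six-membered ring of C4, N7, N3, C8 and the two carbons of the carbon bridge. The bonds C4-N2 and N9-C8 are gone. C4-N7 and C8-N3 rise to double bonds, N3-N7 drops to a single bond, and N2-N9 rises to a triple bond. The two members differ at the quaternary carbon: the methyl member bears two methyl groups there, the acetyl member one methyl group and one acetyl group. The changed group stands on neither C4 nor C8. On both sides of the reaction, its carbon is bonded to C8 and is separated from C4 by the methylene carbon.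

Neither the kind of energy nor the medium changes: each number is an electronic reaction energy in the gas phase; at neither level is a structure relaxed again: reactants and products stand as optimised at B3LYP-D3(BJ)/def2-SVP; for both members the reaction energy is taken between the separate, relaxed molecules of the two sides, right-hand side less left-hand side; two reaction energies within 1.0 kcal/mol of each other are too close to call; otherwise the more negative one is named as the lower.

Taken at B3LYP-D3(BJ)/def2-SVP, the reaction energy is -32.5 kcal/mol in the methyl member's case and -33.7 kcal/mol in the acetyl member's; the two differ by 1.2 kcal/mol, with the acetyl member the lower.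

The reaction energies at ωB97M-V/def2-TZVP are -36.0 kcal/mol (the methyl member) and -37.2 kcal/mol (the acetyl member): a difference of 1.2 kcal/mol, and the acetyl member lies lower.

Subtracting the methyl member's reaction energy from the acetyl member's gives the energy of a formal exchange: the acetyl member's reaction forwards, the methyl member's backwards.

From B3LYP-D3(BJ)/def2-SVP to ωB97M-V/def2-TZVP, -3.5 kcal/mol is the shift of the methyl member's reaction energy and -3.5 kcal/mol that of the acetyl member's: the difference stays at -1.2 kcal/mol, the same to the tenth.

The count for this class covers 416 pairs built from 385 reactions: a pair's difference changes by a median of 0.2 kcal/mol, against 3.1 kcal/mol for a reaction energy alone, both as sizes; in eight pairs out of ten the change is 0.5 kcal/mol or less; 191 pairs can be ranked at B3LYP-D3(BJ)/def2-SVP, and at ωB97M-V/def2-TZVP the ranking is unchanged in 168, reversed in none and lost, as too close, in 23; the pairs counted for the class include this pair.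

For one more pair from the class, no correction is applied: the difference at B3LYP-D3(BJ)/def2-SVP is taken over at ωB97M-V/def2-TZVP, and eight times out of ten that misses by 0.5 kcal/mol or less; in 168 of the 191 ranked pairs the lower member stays the same; a difference changes by 0.2 kcal/mol in the median, a reaction energy on its own shifts by 3.1 kcal/mol: at least twice as much; the accuracy of either level is not what these counts test.

In this pair the difference is the same to the tenth at both settings, within the rule's 0.5 kcal/mol; the acetyl member stays the lower member, at B3LYP-D3(BJ)/def2-SVP and at ωB97M-V/def2-TZVP.

How often such an estimate holds was counted on some computed cases of the class; for further cases it may hold less often.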